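Four atoms carry labels in `C[C:2](=[S:3])[O:4][c:1]1ccc(Br)cc1`: the ring carbon C1, the carbon C2, the sulfur S3 and the oxygen O4. C1 bears O4, and both ring carbons next to C1 carry hydrogen. The bromine stands on the ring carbon opposite C1. O4 joins C1 to C2, which bears a methyl group and a double bond to S3. S3 has no other neighbour, and it lies three bonds from C1 along the path through O4 and C2. No atom of the molecule carries a formal charge.

What does the drawing make of this molecule? The reaction as drawn is `C[C:2](=[S:3])[O:4][c:1]1ccc(Br)cc1>>C[C:2]([S:3][c:1]1ccc(Br)cc1)=[O:4]`.

As drawn, from left to right, this step is a 1,3 shift of an aryl group from oxygen to sulfur in O-aryl thiono compounds.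

Which bonds between the labelled atoms change? C1-O4 breaks, and C1-S3 forms between two atoms that share no bond in the reactant. O4-C2 rises to a double bond, and C2-S3 drops to a single bond.

What is new in the product? In `C[C:2]([S:3][c:1]1ccc(Br)cc1)=[O:4]`, S3 bears C1 and C2 as its two neighbours, and O4 has C2 as its sole neighbour, as a carbonyl oxygen.

The two barriers are taken from the reactant at its lowest located minimum; one level serves throughout, B3LYP-D3(BJ)/def2-SVP, for geometries and harmonic frequencies too; free energies are for an ideal gas at 1 atm, 298.15 K; in this class one molecule passes through the saddle point.

The Gibbs free energy of activation is the electronic barrier plus the changes in zero-point energy and thermal enthalpy, plus the entropy term, which is minus the temperature times the change in entropy.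

This step's barrier is 41.7 kcal/mol in electronic energy and 40.6 kcal/mol in free energy: a correction of -1.1 kcal/mol.

A median correction of -1.1 kcal/mol comes from 253 counted steps of the class; the range -1.8 kcal/mol to -0.4 kcal/mol covers four of five; the step told here lies inside that range.

With only the electronic barrier of a further step in hand: take off 1.1 kcal/mol, keep 0.7 kcal/mol as margin; at least four of five counted steps lay inside.

41.7 kcal/mol less 1.1 kcal/mol leaves 40.6 kcal/mol; computed: 40.6 kcal/mol; the gap, 0.0 kcal/mol, lies inside the margin.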